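Bonds to make and break in `[H]/N=C\[C:5]1=[CH:1][C:2](=O)[O:8]C1>>[H]/N=C\[C:5]1([CH:1]=[C:2]=O)C[O:8]1`: C5-O8 forms, C2-O8 breaks. In this step a carbon-oxygen bond forms, a carbon-oxygen bond breaks, a carbon-carbon single bond becomes a double bond and a carbon-carbon double bond becomes a single bond; the steps of its class, steps that start from one molecule, taken from two public data sets and computed anew, all share this pattern of bonds between the same elements. The sorting looks at the changing bonds and at which of them share an atom, at nothing beyond in the molecule; the members hold up to 10 non-hydrogen atoms.

The reactant is a cyclic ester with a ring of five atoms. Going round it once: C5 is double-bonded to C1, and C1 bears one hydrogen and a single bond to C2. C2 is the carbonyl carbon of the ester, with its own oxygen outside the ring and a single bond to the ring oxygen O8. O8 is tied to an unlabelled methylene carbon, which closes the ring onto C5. C5 also carries an imine group: a carbon with one hydrogen, double-bonded to a nitrogen with a hydrogen of its own. Along the carbon chain, C5-C1 drops to a single bond and C2-C1 rises to a double bond. At the saddle point, C5, C1, C2 and O8 form a ring of four atoms. New in the product is an epoxide ring of three atoms, made up of C5, O8 and the methylene carbon. C5 now bears that ring, the imine group and C1. At the other end of the chain stands a ketene unit: C2 has double bonds to C1 and to its oxygen.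

Both barriers are electronic energies in the gas phase, counted from the minimum at the reactant end of the path, on geometries from B3LYP-D3(BJ)/def2-SVP. This step's barrier reads 74.3 kcal/mol at B3LYP/def2-SVP and 74.1 kcal/mol at B3LYP-D3(BJ)/def2-SVP, a move by -0.2 kcal/mol. In its class, 302 steps computed alike, the same change comes to -0.4 kcal/mol in the median and to between -1.1 kcal/mol and +0.2 kcal/mol in eight of ten: this step lies inside that span. In the median the class hardly moves, by -0.4 kcal/mol: what matters is the allowance; what carries over to a next step computed alike is the barrier at B3LYP/def2-SVP plus the class's median, with an allowance of 0.7 kcal/mol, as an estimate of the barrier at B3LYP-D3(BJ)/def2-SVP: in the class itself that held for eight of ten or more of the steps. On this step itself the barrier at B3LYP/def2-SVP lies 0.2 kcal/mol from the one at B3LYP-D3(BJ)/def2-SVP; the median added brings it to 73.9 kcal/mol, 0.2 kcal/mol away: within the allowance. This step belongs to the 302 steps counted.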